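`CC(C)/[CH:2]=[N+:8](/C)[CH2-:7].OC[C:1]#[CH:4]`

Student: If the group on C1 is hydroxymethyl in place of chloro, what happens to this ring closure?

Tutor: In `CC(C)/[CH:2]=[N+:8](/C)[CH2-:7].OC[C:1]#[CH:4]>>CC(C)[C@H:2]1[N:8](C)[CH2:7][C:1](CO)=[CH:4]1`, two bonds have to be made, C2-C4 and C7-C1, and none has to break outright. Read along the drawing of `CC(C)/[CH:2]=[N+:8](/C)[CH2-:7]`. C2 carries the isopropyl group and is double-bonded to N8, which carries a formal positive charge and a methyl group. C7 is the methylene end with the formal negative charge. The C2-N8 bond drops to a single bond. C4-C1 is drawn triple on the left and double on the right. The new ring has five atoms: C2, N8, C7, C1 and C4.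

The partner here is `[CH:4]#[C:1]CO`, and in the other member it is `[CH:4]#[C:1]Cl`. The one change therefore sits directly on C1, an atom that gains a bond, while C4 carries a hydrogen in both. Two questions are open. What does the group on C1 do to the barrier? And does C7-C1, the bond at the changed atom, come along differently from C2-C4?

Take the barrier. For the energies, the setting, unless another is named: electronic energy, ωB97M-V/def2-TZVP//B3LYP-D3(BJ)/def2-SVP, the gas phase, with a barrier measured from the separated molecules. Going from one member to the other, from the chloro member to the hydroxymethyl member the barrier in electronic energy above the separated molecules at ωB97M-V/def2-TZVP//B3LYP-D3(BJ)/def2-SVP in the gas phase goes down by 1.2 kcal/mol, from -0.6 kcal/mol to -1.8 kcal/mol.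

Now look at each transition state. By bond order is meant the Wiberg bond order in the IAO basis, at B3LYP-D3(BJ)/def2-SVP. The group stands on C1. The pair of bonds to ask about is C7-C1 and C2-C4, with the chloro member taken up at the start. C7-C1 and C2-C4 are about equally far along at the transition state of the chloro member. And with hydroxymethyl on C1? At the transition state of the hydroxymethyl member, C2-C4 and C7-C1 are about equally far along.

Next, set the two members side by side and ask how much of the change in bond order has been made: the two members are about the same in the mean share of their change in bond order that the two forming bonds have made, the share of its change in bond order that C2-C4 has made and the share of its change in bond order that C7-C1 has made, all at the transition state. Where on the path does the saddle point stand? In the calculation, the transition state is early in both members.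

How evenly do the two new bonds change? A synchronicity puts that in one number, and the synchronicity at the transition state of the hydroxymethyl member, 0.98, is larger than that at the transition state of the chloro member, 0.90.

Where does each step end? The drawn products are `CC(C)[C@@H]1C=C(CO)CN1C` and `CC(C)[C@@H]1C=C(Cl)CN1C`, and the reaction energy in electronic energy between the separate, relaxed molecules of the two sides at ωB97M-V/def2-TZVP//B3LYP-D3(BJ)/def2-SVP in the gas phase for the chloro member, -95.4 kcal/mol, is lower than that for the hydroxymethyl member, -88.7 kcal/mol.

One last look at the two barriers: the barrier in electronic energy above the separated molecules at B3LYP-D3(BJ)/def2-SVP in the gas phase for the hydroxymethyl member, -4.2 kcal/mol, is lower than that for the chloro member, -2.9 kcal/mol.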